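`O=c1o[cH:1][c:2](C(F)(F)F)[cH:7][cH:9]1.CO[C:8]#[C:4]C`

Across four alkynes that differ only in the group on C8, how high is the barrier of their cycloaddition to one lactone ring, and what else changes from member to member?

The ring partner is the same throughout: `O=c1o[cH:1][c:2](C(F)(F)F)[cH:7][cH:9]1`. Its C1 carries a hydrogen and is bonded to the ring oxygen. Its C9 also carries a hydrogen and stands next to the carbonyl carbon. A trifluoromethyl group sits on C2, beside C1, and C7 links C2 to C9. Every alkyne has a methyl group on C4. The group on C8 is methoxy in `CO[C:8]#[C:4]C`, trifluoromethyl in `C[C:4]#[C:8]C(F)(F)F`, methylthio in `CS[C:8]#[C:4]C` and bromo in `C[C:4]#[C:8]Br`.

Drawn for the methoxy member, the reaction is `O=c1o[cH:1][c:2](C(F)(F)F)[cH:7][cH:9]1.CO[C:8]#[C:4]C>>CO[C:8]1=[C:4](C)[C@@H:1]2OC(=O)[C@H:9]1[CH:7]=[C:2]2C(F)(F)F`. In all four members, C9-C8 and C1-C4 form in the same step, and a bridged bicyclic lactone results. The triple bond C8-C4 becomes a double bond, C9-C7 and C2-C1 drop to single bonds, and C7-C2 rises to a double bond. The varied group therefore sits directly on one end of a forming bond, the end that meets the carbon beside the carbonyl. As drawn, the members fall into three sorts by the atom bonded to C8. Methoxy and methylthio attach through oxygen or sulfur, each carrying a methyl group. Bromo is a single halogen atom. Trifluoromethyl attaches through a carbon that carries three fluorines.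

The forecaster reasoned that the trifluoromethyl group on C2 would make the ring a poor donor and a rather good acceptor. It expected that the barriers would depend on how well the group on C8 suited such a ring. Methoxy should give the lowest barrier as the strongest donor of the set and a small group. Methylthio should come second and close behind, as a weaker donor and a larger group. Bromo was expected to come third, as a weak donor at best that withdraws inductively. The trifluoromethyl alkyne should have the highest barrier, since it would set an acceptor against an acceptor and its large group would stand in the way of the forming C9-C8 bond.

As for the energies, unless something else is named, an energy here is an electronic energy at ωB97M-V/def2-TZVP on geometries from B3LYP-D3(BJ)/def2-SVP in the gas phase, and a barrier is counted from the separated molecules.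

Now the barriers. The blind forecast that the barriers would rise in the order the methoxy member, the methylthio member, the bromo member and the trifluoromethyl member does not hold: in rising order of the barrier in electronic energy above the separated molecules at ωB97M-V/def2-TZVP//B3LYP-D3(BJ)/def2-SVP in the gas phase: the methylthio member, 21.2 kcal/mol, and the trifluoromethyl member, 21.9 kcal/mol, and the methoxy member, 22.0 kcal/mol, about the same; the bromo member, 24.1 kcal/mol. Across the series the calculation gives a range of 2.9 kcal/mol between the lowest and the highest value of the barrier in electronic energy above the separated molecules at ωB97M-V/def2-TZVP//B3LYP-D3(BJ)/def2-SVP in the gas phase in the series. Beside it stands a range of 6.4 kcal/mol between the lowest and the highest value of the barrier in electronic energy above the separated molecules at B3LYP-D3(BJ)/def2-SVP in the gas phase in the series.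

What about the energy of the whole reaction? In rising order of the reaction energy in electronic energy between the separate, relaxed molecules of the two sides at ωB97M-V/def2-TZVP//B3LYP-D3(BJ)/def2-SVP in the gas phase: the methoxy member, -47.0 kcal/mol; the bromo member, -45.2 kcal/mol; the trifluoromethyl member, -42.6 kcal/mol; the methylthio member, -40.6 kcal/mol.

Next comes the state of the bonds at the saddle point. Here the bond orders are of Wiberg's kind, in the IAO basis, at B3LYP-D3(BJ)/def2-SVP. The transition state is early in all four members. Taking the member pairs in turn, on average the two forming bonds stand at 34% of their change in bond order at the transition state of the methoxy member, and on average the two forming bonds stand at 35% of their change in bond order at the transition state of the methylthio member. For the other pair, on average the two forming bonds stand at 32% of their change in bond order at the transition state of the trifluoromethyl member, and on average the two forming bonds stand at 31% of their change in bond order at the transition state of the bromo member.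

Now each forming bond on its own. In rising order of the share of its change in bond order that C1-C4 has made at the transition state: the trifluoromethyl member, 32%, and the bromo member, 33%, about the same; the methoxy member, 56%, and the methylthio member, 60%, about the same. In rising order of the share of its change in bond order that C9-C8 has made at the transition state: the methylthio member, 9%, and the methoxy member, 12%, about the same; the bromo member, 29%, and the trifluoromethyl member, 32%, about the same.

How evenly do the two bonds change? In rising order of the synchronicity at the transition state: the methylthio member, 0.26; the methoxy member, 0.36; the bromo member, 0.93; the trifluoromethyl member, 1.00. Take the two members with oxygen or sulfur on C8: at the transition state of the methoxy member, C1-C4 is further along than C9-C8, and C1-C4 is further along than C9-C8 at the transition state of the methylthio member. Where carbon stands on C8, C1-C4 and C9-C8 are about equally far along at the transition state of the trifluoromethyl member.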